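A: The bond to make, read off `CC(=O)c1ccc([C:3]#[N+:5][N-:9][C:6](C)=[O:2])cc1>>CC(=O)c1ccc(-[c:3]2[o:2][c:6](C)[n:9][n:5]2)cc1`, is C3-O2, and it closes the ring. As drawn, from left to right, this step is a ring closure of an N-acyl nitrile imine to a 1,3,4-oxadiazole.

B: Does anything have to break outright? What else has to shift?

A: Nothing is drawn as breaking. C6-O2 drops to a single bond, and N9-C6 rises to a double bond. C3-N5 is drawn triple on the left and stands as a ring bond on the right.

B: What sits on the reacting atoms?

A: The open chain runs C3, N5, N9, C6, O2, so its two ends are the atoms that join. C3 carries the benzene ring with its acetyl group in the para position, and C6 carries a methyl group. The new ring has five members.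

B: How far apart are the two ends at the saddle point, and how far has the new bond come?

A: By bond order is meant the Wiberg bond order in the IAO basis, by charge the IAO charge, at B3LYP-D3(BJ)/def2-SVP. The optimised transition state has C3-O2 measuring 2.32 Å at the transition state and a bond order of 0.21 for C3-O2. C3-O2 stands at 16% of its change in bond order.

B: And the bonds whose order has to shift?

A: Alongside it stand a bond order of 1.21 for N9-C6, a bond order of 1.63 for C6-O2 and a bond order of 2.20 for C3-N5.

B: Where does that put the saddle point on the path, and how many stages are there?

A: The saddle point is early, and along the path the bonds change in one stage.

B: Does charge gather on either end of the chain on the way there?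

A: The calculation places a charge of 0.10 e on C3 at the reactant end of the path and a charge of 0.18 e on C3 at the transition state. For the oxygen end, the pair is a charge of -0.47 e on O2 at the reactant end of the path and a charge of -0.46 e on O2 at the transition state.

B: How high is the barrier, and where does the step end?

A: The level is ωB97M-V/def2-TZVP//B3LYP-D3(BJ)/def2-SVP in the gas phase and the energies are given in electronic energy, unless something else is named; a barrier is counted from the minimum at the reactant end of the path. Crossing the saddle point takes a 4.4 kcal/mol barrier in electronic energy above the minimum at the reactant end of the path at ωB97M-V/def2-TZVP//B3LYP-D3(BJ)/def2-SVP in the gas phase. The step ends with a reaction energy of -42.2 kcal/mol in electronic energy between the minima at the two ends of the path at ωB97M-V/def2-TZVP//B3LYP-D3(BJ)/def2-SVP in the gas phase.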